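The bonds come first, and the drawing holds them all: `O=[C:5]=[CH:7]/[CH:1]=[C:2](/c1cccc(Cl)c1)[CH:8]=[CH2:3]>>O=[C:5]1[CH2:3][CH:8]=[C:2](c2cccc(Cl)c2)[CH:1]=[CH:7]1`. One bond has to be made, C5-C3, joining the ketene carbon C5 to the methylene end C3. None has to be broken outright; the rest is a reshuffling of double bonds along the chain. C5-C7 drops to a single bond. C1-C2 drops to a single bond, and so does C8-C3. C7-C1 rises to a double bond, and C2-C8 rises to a double bond. The oxygen stays on C5 as a carbonyl, and the chlorophenyl group stays on C2. Counting around C5, C3, C8, C2, C1 and C7 gives a six-membered ring in the product, with C3 now a ring methylene between the carbonyl carbon C5 and C8.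

As drawn, from left to right, this step is a six-electron ring closure of a dienylketene to a cyclohexa-2,4-dienone.

As someone who makes rings rather than computes them, I read a barrier with its level beside it. The saddle point of this step and the minima on either side were optimised at B3LYP-D3(BJ)/def2-SVP, and every other level here is a single point on those geometries. How high is the barrier to this step? And how much does that number differ from one level to the next?

What follows is electronic energy at B3LYP-D3(BJ)/def2-SVP in the gas phase wherever nothing else is named, with each barrier counted from the minimum at the reactant end of the path.

Two of the other levels differ from the geometry's own in basis set alone, and I take these two in turn. In electronic energy in the gas phase, the change from B3LYP-D3(BJ)/def2-SVP to B3LYP-D3(BJ)/6-31G(d)//B3LYP-D3(BJ)/def2-SVP moves the barrier, counted from the minimum at the reactant end of the path, by 0.3 kcal/mol, which counts as about the same. Turning to the second of them, in electronic energy in the gas phase, the change from B3LYP-D3(BJ)/def2-SVP to B3LYP-D3(BJ)/def2-TZVP//B3LYP-D3(BJ)/def2-SVP moves the barrier, counted from the minimum at the reactant end of the path, by 1.0 kcal/mol, which counts as about the same. The third level differs in functional as well as in basis set. Here, in electronic energy in the gas phase, the change from B3LYP-D3(BJ)/def2-SVP to ωB97M-V/def2-TZVP//B3LYP-D3(BJ)/def2-SVP raises the barrier, counted from the minimum at the reactant end of the path, by 3.9 kcal/mol.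

Those are the differences; now come the barriers themselves, the numbers a reader meets in a paper. To begin with, this step has a barrier in electronic energy above the minimum at the reactant end of the path at B3LYP-D3(BJ)/def2-SVP in the gas phase that comes to 6.8 kcal/mol. The first single point gives a barrier in electronic energy above the minimum at the reactant end of the path at B3LYP-D3(BJ)/6-31G(d)//B3LYP-D3(BJ)/def2-SVP in the gas phase that comes to 6.5 kcal/mol. The second gives a barrier in electronic energy above the minimum at the reactant end of the path at B3LYP-D3(BJ)/def2-TZVP//B3LYP-D3(BJ)/def2-SVP in the gas phase that comes to 7.8 kcal/mol. For the third, the calculation has a barrier in electronic energy above the minimum at the reactant end of the path at ωB97M-V/def2-TZVP//B3LYP-D3(BJ)/def2-SVP in the gas phase that comes to 10.7 kcal/mol.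

One more question for anyone drawing this step on an energy diagram: what separates the open ketene at one end from the ring at the other? To begin with, this step has a reaction energy of -28.2 kcal/mol in electronic energy between the minima at the two ends of the path at B3LYP-D3(BJ)/def2-SVP in the gas phase. The first single point gives a reaction energy of -29.2 kcal/mol in electronic energy between the minima at the two ends of the path at B3LYP-D3(BJ)/6-31G(d)//B3LYP-D3(BJ)/def2-SVP in the gas phase. The second gives a reaction energy of -25.9 kcal/mol in electronic energy between the minima at the two ends of the path at B3LYP-D3(BJ)/def2-TZVP//B3LYP-D3(BJ)/def2-SVP in the gas phase. For the third, the calculation has a reaction energy of -28.7 kcal/mol in electronic energy between the minima at the two ends of the path at ωB97M-V/def2-TZVP//B3LYP-D3(BJ)/def2-SVP in the gas phase.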